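In `c1csc(/[CH:3]=[CH:9]/[CH:5]=[CH2:6])c1.COC(=O)[CH:4]=[CH2:8]>>COC(=O)[C@H:4]1[CH2:6][CH:5]=[CH:9][C@H:3](c2cccs2)[CH2:8]1`, the bonds that have to be made are C6-C4 and C3-C8. No drawn bond is lost entirely. C4-C8 drops to a single bond, C9-C3 drops to a single bond, C6-C5 drops to a single bond, and C5-C9 rises to a double bond. The new ring runs C4, C6, C5, C9, C3, C8, with the thiophene ring on C3 and the methoxycarbonyl group on C4. The step drawn here, read from left to right, is a Diels-Alder reaction. The saddle point of this step is exo, with the ester carbonyl group s-cis to the reacting C4-C8 double bond, and the reacting atoms form a ring of six atoms.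

This discussion concerns that one saddle point and the numbers quoted for it; which of them is right stays open. How high is the climb from the separated molecules? And what changes in the quoted number when the kind of energy or the level is changed?

A convention comes first: unless something else is named, an energy here is an electronic energy at ωB97M-V/def2-TZVP on geometries from B3LYP-D3(BJ)/def2-SVP in the gas phase and a barrier is counted from the separated molecules. On this footing, the calculation gives a barrier of 17.3 kcal/mol in electronic energy above the separated molecules at ωB97M-V/def2-TZVP//B3LYP-D3(BJ)/def2-SVP in the gas phase.

That bare electronic value is the start of a sequence of kinds of energy. The first step along it brings in vibration, and the saddle point then stands at a barrier of 19.2 kcal/mol in electronic energy with zero-point energy above the separated molecules at ωB97M-V/def2-TZVP//B3LYP-D3(BJ)/def2-SVP in the gas phase. Expressed as a shift, going from electronic energy to electronic energy with zero-point energy at B3LYP-D3(BJ)/def2-SVP in the gas phase raises the barrier, counted from the separated molecules, by 1.9 kcal/mol. Enthalpy comes next, with a barrier of 18.3 kcal/mol in enthalpy above the separated molecules at ωB97M-V/def2-TZVP//B3LYP-D3(BJ)/def2-SVP in the gas phase. As a shift from the bare value, going from electronic energy to enthalpy at B3LYP-D3(BJ)/def2-SVP in the gas phase moves the barrier, counted from the separated molecules, by 1.0 kcal/mol: the two values count as about the same.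

The free energy of activation is the difference in free energy between the transition state and the separated reactants at a chosen temperature and standard state. For this step the calculation yields a barrier of 32.4 kcal/mol in free energy (harmonic, 1 atm) above the separated molecules at ωB97M-V/def2-TZVP//B3LYP-D3(BJ)/def2-SVP in the gas phase. The matching shift reads as a clause of its own: going from electronic energy to free energy (harmonic, 1 atm) at B3LYP-D3(BJ)/def2-SVP in the gas phase raises the barrier, counted from the separated molecules, by 15.1 kcal/mol. The treatment of the low modes is the next choice, and it brings a barrier of 33.5 kcal/mol in free energy (low modes after Grimme, 1 atm) above the separated molecules at ωB97M-V/def2-TZVP//B3LYP-D3(BJ)/def2-SVP in the gas phase. In the same terms, going from electronic energy to free energy (low modes after Grimme, 1 atm) at B3LYP-D3(BJ)/def2-SVP in the gas phase raises the barrier, counted from the separated molecules, by 16.2 kcal/mol.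

The standard state remains. With the harmonic treatment, the saddle point carries a barrier of 30.5 kcal/mol in free energy (harmonic, 1 M) above the separated molecules at ωB97M-V/def2-TZVP//B3LYP-D3(BJ)/def2-SVP in the gas phase. As a shift, going from electronic energy to free energy (harmonic, 1 M) at B3LYP-D3(BJ)/def2-SVP in the gas phase raises the barrier, counted from the separated molecules, by 13.2 kcal/mol. With the low modes treated as before, the step has a barrier of 31.6 kcal/mol in free energy (low modes after Grimme, 1 M) above the separated molecules at ωB97M-V/def2-TZVP//B3LYP-D3(BJ)/def2-SVP in the gas phase. Here too, going from electronic energy to free energy (low modes after Grimme, 1 M) at B3LYP-D3(BJ)/def2-SVP in the gas phase raises the barrier, counted from the separated molecules, by 14.3 kcal/mol.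

The geometries now stay fixed and the level changes. One set of structures, the saddle point and the minima on both sides as optimised at B3LYP-D3(BJ)/def2-SVP, gives a barrier in electronic energy above the separated molecules in the gas phase of 11.9 kcal/mol at B3LYP-D3(BJ)/def2-SVP, 11.5 kcal/mol at B3LYP-D3(BJ)/6-31G(d), 9.6 kcal/mol at PBE0-D3(BJ)/def2-SVP, 18.8 kcal/mol at ωB97X-D/def2-TZVP and 17.3 kcal/mol at ωB97M-V/def2-TZVP. How does each level stand against the level of the geometry itself? Taking them in turn, set against B3LYP-D3(BJ)/def2-SVP, B3LYP-D3(BJ)/6-31G(d)//B3LYP-D3(BJ)/def2-SVP moves the barrier, counted from the separated molecules, by 0.4 kcal/mol: the two values count as about the same; both barriers are in electronic energy in the gas phase. Next, set against B3LYP-D3(BJ)/def2-SVP, PBE0-D3(BJ)/def2-SVP//B3LYP-D3(BJ)/def2-SVP lowers the barrier, counted from the separated molecules, by 2.3 kcal/mol; both barriers are in electronic energy in the gas phase. Then, set against B3LYP-D3(BJ)/def2-SVP, ωB97X-D/def2-TZVP//B3LYP-D3(BJ)/def2-SVP raises the barrier, counted from the separated molecules, by 6.9 kcal/mol; both barriers are in electronic energy in the gas phase.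

What remains is where the step leads. The path closes with a -34.9 kcal/mol reaction energy in electronic energy between the minima at the two ends of the path at B3LYP-D3(BJ)/def2-SVP in the gas phase. The step shows a -40.1 kcal/mol reaction energy in electronic energy between the minima at the two ends of the path at ωB97M-V/def2-TZVP//B3LYP-D3(BJ)/def2-SVP in the gas phase.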